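The bonds to be made and broken can be read from the reaction as drawn, `O=[C:9]=[CH:3]/[CH:4]=[C:6](/c1ccccn1)[CH:7]=[CH2:5]>>O=[C:9]1[CH2:5][CH:7]=[C:6](c2ccccn2)[CH:4]=[CH:3]1`: C9-C5 is the one new bond, and no bond is lost outright. The step drawn here, read from left to right, is a six-electron ring closure of a dienylketene to a cyclohexa-2,4-dienone.

The starting material is an open chain of six carbon atoms. At one end stands the ketene unit, in which C9 carries the oxygen and is double-bonded to C3. C3 is singly bonded to C4, and C4 is double-bonded to C6. C6 is singly bonded to C7, and the chain ends in a vinyl group, C7 and C5, with C5 as its methylene end. The product is a six-membered ring of carbon atoms with a ketone in it. C9 keeps its oxygen and now has C5 as a neighbour.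

Going round the atoms gives the full account of the step. C9-C5 closes the ring. C9-C3 drops to a single bond. C3-C4 rises to a double bond. C4-C6 drops to a single bond. C6-C7 rises to a double bond. C7-C5 drops to a single bond. As drawn, the open chain has three carbon-carbon double bonds and the ring has two. The carbon-oxygen double bond at C9 is drawn the same on both sides, and no hydrogen changes its carbon.

Now for what the reacting atoms carry. C5 has two hydrogens on both sides of the arrow, and in the ring it stands between the ketone carbon C9 and C7. C3, C4 and C7 carry one hydrogen each. C6 carries no hydrogen. It bears the pyridine ring, attached through the ring carbon next to the nitrogen, and it has C4 and C7 as its neighbours in the chain. The pyridine ring is the one substituent on the six-carbon chain apart from the oxygen on C9, and none of its own bonds appears among those that change.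

At B3LYP-D3(BJ)/def2-SVP in the gas phase: electronic energies, counted from the minimum at the reactant end of the path; a bond's progress is the share made of its change in Wiberg bond order between the path's two ends. The barrier comes to 6.4 kcal/mol, the reaction energy to -27.8 kcal/mol. At the saddle point C9-C5 measures 2.21 Å (bond order 0.28). The forming bond has come 27% of its way at the saddle point; the 94 steps of its class computed alike show a median of 28%, eight of ten between 25% and 29%: this step lies inside that span. These steps split at their median reaction energy, -28.2 kcal/mol: the more downhill half has its saddle points at a median of 27%, the other half at 28%: within a point of each other: in this class the two halves do not part; this step is of the less downhill half. Beside two other classes computed alike, from the most downhill on, each with its median reaction energy and the median of how far the bonds have come at its saddle points: 120 steps of the kind an epoxidation of an alkene by a peracid (the Prilezhaev reaction): -52.6 kcal/mol, 28%; this step's own class, 94 steps: -28.2 kcal/mol, 28%; 71 steps of the kind a 1,3-dipolar cycloaddition of nitrous oxide to an alkene: +0.9 kcal/mol, 42%. Within 3 points of the median of this step's class: there lie eight of ten or more of its steps, and so much a next step of the class has to allow for. At the more reliable ωB97M-V/def2-TZVP the median reaction energy for the 1,3-dipolar cycloaddition of nitrous oxide to an alkene would be about -5 kcal/mol in place of +0.9 kcal/mol, so over half of the steps counted for it are downhill, not uphill.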